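`Cl[C:8]([CH:2]=[CH2:6])=[CH2:4].c1ccc([C:7](c2ccccc2)=[S:3])cc1`

Groups, as drawn: a chlorine sits on C8, an inner carbon of the diene and the direct neighbour of the chain end C4, and two phenyl rings sit on C7, the thiocarbonyl carbon, which carries S3 through a double bond. The step as drawn: `Cl[C:8]([CH:2]=[CH2:6])=[CH2:4].c1ccc([C:7](c2ccccc2)=[S:3])cc1>>Cl[C:8]1=[CH:2][CH2:6][S:3][C:7](c2ccccc2)(c2ccccc2)[CH2:4]1`. The step drawn here, read from left to right, is a hetero-Diels-Alder reaction of a diene with a thiocarbonyl compound.

The diene is a chain of four carbons in the sequence C4, C8, C2, C6, with double bonds C4-C8 and C2-C6 linked through the single bond C8-C2. Both chain ends are unsubstituted methylene groups, and C2 carries one hydrogen. The thiocarbonyl compound has one carbon-sulfur double bond, C7-S3, and C7 carries no hydrogen.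

Two bonds form. C4-C7 joins the chain end next to the chlorine-bearing carbon to the thiocarbonyl carbon, and C6-S3 joins the chain end next to C2 to sulfur. C8-C2 rises to a double bond. C4-C8 drops to a single bond, C2-C6 drops to a single bond, and C7-S3 drops to a single bond.

New in the product is a six-membered ring with sulfur in it, and its one double bond carries the chlorine. C7 now bears two phenyl rings, S3 and C4, and S3 now bears two single bonds, to C7 and C6.

Harmonic frequencies, geometries and energies all come from B3LYP-D3(BJ)/def2-SVP, gas phase; both barriers are heights above the separated molecules; throughout this class two molecules meet at the saddle point. Vibrations keep half a quantum each even at absolute zero: the zero-point energy; its change on the way to the saddle point goes into the barrier. This step shows 8.0 kcal/mol as electronic barrier and 8.8 kcal/mol with zero-point energy, hence a correction of +0.8 kcal/mol. The class is counted over 148 steps: their median correction is +1.4 kcal/mol, and four in five of them fall between +0.9 kcal/mol and +1.8 kcal/mol; the step told here lies under that range. Once 1.4 kcal/mol was added, the electronic barrier came within the margin, 0.5 kcal/mol, of the barrier with zero-point energy in at least four of five counted steps; estimate a further step likewise. On this step the rule predicts 9.4 kcal/mol, the calculation finds 8.8 kcal/mol, 0.6 kcal/mol away, outside the margin. On the same geometries the more reliable ωB97M-V/def2-TZVP gives this step an electronic barrier of 15.3 kcal/mol.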